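To get from left to right in `Br[C:3]#[N+:6][O-:1].CO[C:4]1=[CH:5]CCCC1=O>>CO[C@@:4]12C(=O)CCC[C@@H:5]1[C:3](Br)=[N:6][O:1]2`, two bonds have to be made, C3-C5 and O1-C4. No bond has to break outright. What gives way is multiple bonding: C5-C4 drops to a single bond, and C3-N6, a triple bond in the left-hand partner, stands as a double bond in the product.

Take the partners one at a time. `[O-:1][N+:6]#[C:3]Br` is bromonitrile oxide. Its chain runs from the bromine on C3 through N6 to O1, with a formal plus on N6 and a formal minus on O1. `CO[C:4]1=[CH:5]CCCC1=O` is a cyclohexenone with a methoxy group on C4. C4 is double-bonded to C5 and also bonded to the ketone carbon, while C5 carries one hydrogen and a ring methylene.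

The two ends of the chain, C3 and O1, meet the two ends of the ring double bond. The drawing fixes the way round: C3 joins C5, the carbon with the hydrogen, and O1 joins C4, the carbon with the methoxy group. At the transition state O1, N6, C3, C5 and C4 form a ring of five atoms.

In the product, O1 and N6 are joined by a single bond, N6 is double-bonded to C3, and the formal charges are gone as drawn. The old six-membered carbon ring stays whole, ketone included. C4 now carries the methoxy group, O1, the ketone carbon and C5, and C5 carries a hydrogen, C3, C4 and a methylene, so both are stereocentres as drawn. All of this is one step with one saddle point.

No structure was relaxed in a solvent: each number there rests on single points at the gas-phase geometries and is set against the gas phase; energies are electronic, at B3LYP-D3(BJ)/def2-SVP, the barrier counted from the complex of the two partners; 0.5 kcal/mol or less counts as about the same. The calculation gives a barrier of 6.6 kcal/mol in the gas phase for this step. In the conductor-like model acetonitrile raises the barrier by 0.7 kcal/mol and toluene raises it by 0.4 kcal/mol: the second counts as about the same as in the gas phase. In SMD acetonitrile raises the barrier by 0.4 kcal/mol and toluene raises it by 0.4 kcal/mol: both count as about the same as in the gas phase. The conductor-like model and SMD lie within 0.5 kcal/mol of each other in the barrier, for each solvent. The bromine stays on C3 through the step, and the methoxy group stays on C4. The charges are IAO charges. The labelled atoms are O1, N6 and C3 of the bromonitrile oxide and C4 and C5 of the ring double bond; at them C3-C5 and O1-C4 form, C5-C4 drops to a single bond, and C3-N6 stands as a double bond in the product. Signs aside, the labelled atoms bear 0.11 e less charge at the transition state than at the reactant end of the path. Take 100 steps computed alike whose labelled atoms bear over 0.10 e less charge, signs aside, at the transition state: acetonitrile in the conductor-like model lowers the barrier in 31 of them, leaves it about the same in 36 and raises it in 33; this step is among the 33 with the higher barrier; in SMD acetonitrile leaves this step's barrier about the same.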